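Three bonds are at stake in this step, `CC(=O)N(C)[CH2:5][C:7]([N-:2][O:1][C:6](C)=O)=[O:9]>>C[C:6](=O)[O-:1].CC(=O)N(C)[CH2:5][N:2]=[C:7]=[O:9]`: C5-N2 has to form, and C5-C7 and N2-O1 have to break. The step drawn here, read from left to right, is a Lossen rearrangement of an O-acyl hydroxamate anion to an isocyanate and a carboxylate ion.

Take the anion, `CC(=O)N(C)[CH2:5][C:7]([N-:2][O:1][C:6](C)=O)=[O:9]`. You find the negative charge on N2, which is bonded to C7 and to O1. C7 also holds the double bond to O9 and the single bond to the methylene carbon C5. O1 carries the carbonyl carbon C6, and C5 is bonded to a nitrogen that bears a methyl group and an acetyl group.

Now read the right-hand side of the arrow. The carboxylate ion `C[C:6](=O)[O-:1]` holds C6 and O1, with the negative charge on O1. The other product, `CC(=O)N(C)[CH2:5][N:2]=[C:7]=[O:9]`, has C5 on N2, and N2, C7 and O9 are joined by two double bonds. So C5 changes partner from C7 to N2, and N2 gives up O1.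

The drawing leaves open how high the barrier stands and how the three changes share out along the path. Those answers come from the calculation. Unless something else is named, an energy here is an electronic energy at B3LYP-D3(BJ)/ma-def2-SVP (with p functions on hydrogen) in a conductor-like polarizable continuum model of water, and a barrier is counted from the minimum at the reactant end of the path; the geometries were optimised in that medium too. Bond orders are Wiberg bond orders in the IAO basis.

Hold C5, C7, N2 and O1 in view as we walk along the path. 3% into the stretch of the path in which the bonds change, the electronic energy at B3LYP-D3(BJ)/ma-def2-SVP (with p functions on hydrogen) in a conductor-like polarizable continuum model of water stands at 10.7 kcal/mol above the minimum at the reactant end of the path; C5-N2 is 2.35 Å long (bond order 0.03), C5-C7 is 1.58 Å long (0.89), N2-O1 is 1.66 Å long (0.79).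

Where does the transition state lie? The transition state lies at 38% of the stretch of the path in which the bonds change. How high is it? The calculation gives a barrier in electronic energy above the minimum at the reactant end of the path at B3LYP-D3(BJ)/ma-def2-SVP (with p functions on hydrogen) in a conductor-like polarizable continuum model of water that comes to 25.5 kcal/mol. Beside it stands a barrier in electronic energy above the minimum at the reactant end of the path at ωB97M-V/def2-TZVP//B3LYP-D3(BJ)/ma-def2-SVP (with p functions on hydrogen) in a conductor-like polarizable continuum model of water that comes to 30.5 kcal/mol.

How far have the bond changes come at that point? Judged by how far the bond changes have come at the transition state, 45% on average (under 40% early, over 60% late), the transition state is central; the per cent of the stretch says where it lies on the way, which is another measure.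

Do the three bonds change together, or one after the other? Along the path C5-N2 lags behind N2-O1, and along the path C5-N2 lags behind C5-C7. And where does each bond reach the middle of its change? C5-N2 reaches half of its change at 64% of the stretch of the path in which the bonds change, C5-C7 reaches half of its change at 42% of that stretch, and N2-O1 reaches half of its change at 28% of that stretch. The path has a single stage.

Take one more look at C5, C7, N2 and O1. 97% into the stretch of the path in which the bonds change, the electronic energy at B3LYP-D3(BJ)/ma-def2-SVP (with p functions on hydrogen) in a conductor-like polarizable continuum model of water stands at 13.1 kcal/mol below the minimum at the reactant end of the path; C5-N2 is 1.54 Å long (bond order 0.85), C5-C7 is 2.15 Å long (0.06), N2-O1 is 2.79 Å long (0.01).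

At 97% of that stretch the path is not yet at its end: the energy there lies 20.4 kcal/mol above the minimum at the product end of the path. The step has a -33.5 kcal/mol reaction energy in electronic energy between the minima at the two ends of the path at B3LYP-D3(BJ)/ma-def2-SVP (with p functions on hydrogen) in a conductor-like polarizable continuum model of water.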